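`C/[C:9]([C:2](=O)[C:8](N)(O)O)=[CH:1]/O`

The bond to make is C8-C1. The bond to break is C8-C2. The reaction as drawn is `C/[C:9]([C:2](=O)[C:8](N)(O)O)=[CH:1]/O>>C[C:9](=[C:2]=O)[CH:1](O)[C:8](N)(O)O`. The steps of one class all share one pattern of changing bonds between the same elements; in this step a carbon-carbon bond forms, a carbon-carbon bond breaks, a carbon-carbon single bond becomes a double bond and a carbon-carbon double bond becomes a single bond; the members are steps that start from one molecule, taken from two public data sets and computed anew. For the class it counts which bonds change and which of them share an atom, nothing else in the molecule; no member has more than 10 non-hydrogen atoms. The reactant is an open chain of four carbons, C1, C9, C2 and C8, with one methyl branch. At one end of the chain stands C1, which carries one hydrogen and a hydroxyl group and is joined to C9 by a double bond, and that makes this end an enol. C9 carries the methyl group and is joined to C2 by a single bond. C2 is a ketone carbon: it has its oxygen by a double bond, it bears no hydrogen, and its two carbon neighbours are C9 and C8. At the other end of the chain stands C8, which bears no hydrogen either. It carries an amino group and two hydroxyl groups, and C2 is its one carbon neighbour. In this step C8-C2 breaks at the ketone carbon, and C8-C1 forms at the enol carbon. C2-C9 rises to a double bond, and C9-C1 drops to a single bond. At the saddle point the reacting atoms C8, C1, C9 and C2 form a ring of four atoms. The product `C[C:9](=[C:2]=O)[CH:1](O)[C:8](N)(O)O` is a ketene, with double bonds running from C9 through C2 to the oxygen, and C2 now has no other substituent. C1 is now a saturated carbon and a stereocentre, drawn with no configuration set, and it bears its hydrogen, its hydroxyl group, C9 and C8. In this class one molecule passes through the saddle point; its barriers here are measured from the minimum at the reactant end of the path, at B3LYP-D3(BJ)/def2-SVP, on that level's own geometries and harmonic frequencies, the gas ideal at 1 atm, 298.15 K. To the electronic barrier are added the changes in zero-point energy and thermal enthalpy and the entropy term, which is minus the temperature times the change in entropy. This step's barrier goes from 86.7 kcal/mol in electronic energy to 82.8 kcal/mol in free energy: by -3.9 kcal/mol. By itself the entropy term is -0.6 kcal/mol: on one molecule's way to the saddle point, translation and nearly all rotation stay as they were. 812 of this class's steps give a median correction of -2.1 kcal/mol; their middle four fifths span -3.8 kcal/mol to -0.1 kcal/mol; the step told here lies under that range. Taking 2.1 kcal/mol off the electronic barrier of each of these steps gave the one in free energy to within 2.0 kcal/mol in at least four cases in five: the margin to keep. The rule's answer for this step is 84.6 kcal/mol, the calculated barrier 82.8 kcal/mol; they part by 1.8 kcal/mol: inside the margin; the margin is the greater distance from the median to an end of the range, so a step past the end nearer the median may still fall inside it.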